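Two bonds carry this step in `CO[C:5]([O:7][C@H:6](C(F)(F)F)[CH:3]=[CH2:4])=[CH2:2]`. C2-C4 forms between the two methylene ends, and O7-C6 breaks at the carbon that bears the trifluoromethyl group.

What becomes of the four bonds in between? C5-O7 rises to a double bond and C6-C3 rises to a double bond. C2-C5 drops to a single bond and C3-C4 drops to a single bond. The outcome is the methyl ester `CO[C:5](=[O:7])[CH2:2][CH2:4]/[CH:3]=[CH:6]/C(F)(F)F`, with the alkene now next to the trifluoromethyl group.

Which shape do the reacting atoms take at the top of the path? At the saddle point C2, C4, C3, C6, O7 and C5 form a ring of six atoms, a chair. That saddle point and the minima on both sides of it were optimised at B3LYP-D3(BJ)/def2-SVP in the gas phase; each further level is a single point on those structures.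

How is the height counted? For everything below, the level is B3LYP-D3(BJ)/def2-SVP in the gas phase and the energies are given in electronic energy, unless something else is named; a barrier is counted from the reactant at its lowest located minimum.

How high is the saddle point at the level that found it? The optimised structures yield a 19.4 kcal/mol barrier in electronic energy above the reactant at its lowest located minimum at B3LYP-D3(BJ)/def2-SVP in the gas phase.

What remains once the dispersion term is left out? The single points return a 21.8 kcal/mol barrier in electronic energy above the reactant at its lowest located minimum at B3LYP/def2-SVP//B3LYP-D3(BJ)/def2-SVP in the gas phase. With the other basis set the calculation finds a 19.8 kcal/mol barrier in electronic energy above the reactant at its lowest located minimum at B3LYP/6-31G(d)//B3LYP-D3(BJ)/def2-SVP in the gas phase.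

What do the levels built on other functionals say of the same structures? One of them has a 20.6 kcal/mol barrier in electronic energy above the reactant at its lowest located minimum at PBE0-D3(BJ)/def2-TZVP//B3LYP-D3(BJ)/def2-SVP in the gas phase. Next comes a 24.4 kcal/mol barrier in electronic energy above the reactant at its lowest located minimum at M06-2X/6-311+G(d,p)//B3LYP-D3(BJ)/def2-SVP in the gas phase. The list of barriers closes with a 24.5 kcal/mol barrier in electronic energy above the reactant at its lowest located minimum at ωB97X-D/def2-TZVP//B3LYP-D3(BJ)/def2-SVP in the gas phase.

How much energy separates the two sides of the step? The geometry's own level has a reaction energy of -38.8 kcal/mol in electronic energy between the separate, relaxed molecules of the two sides at B3LYP-D3(BJ)/def2-SVP in the gas phase. The dispersion-free single points give a reaction energy of -38.5 kcal/mol in electronic energy between the separate, relaxed molecules of the two sides at B3LYP/def2-SVP//B3LYP-D3(BJ)/def2-SVP in the gas phase and a reaction energy of -39.4 kcal/mol in electronic energy between the separate, relaxed molecules of the two sides at B3LYP/6-31G(d)//B3LYP-D3(BJ)/def2-SVP in the gas phase. The remaining three levels give a reaction energy of -40.5 kcal/mol in electronic energy between the separate, relaxed molecules of the two sides at PBE0-D3(BJ)/def2-TZVP//B3LYP-D3(BJ)/def2-SVP in the gas phase, a reaction energy of -37.8 kcal/mol in electronic energy between the separate, relaxed molecules of the two sides at M06-2X/6-311+G(d,p)//B3LYP-D3(BJ)/def2-SVP in the gas phase and a reaction energy of -40.6 kcal/mol in electronic energy between the separate, relaxed molecules of the two sides at ωB97X-D/def2-TZVP//B3LYP-D3(BJ)/def2-SVP in the gas phase.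

How does each barrier stand against that of the geometry's own level? As for the dispersion term, at B3LYP-D3(BJ)/def2-SVP, in electronic energy, the D3(BJ) dispersion term lowers the barrier, counted from the reactant at its lowest located minimum, by 2.4 kcal/mol. In electronic energy in the gas phase, the change from B3LYP-D3(BJ)/def2-SVP to B3LYP/6-31G(d)//B3LYP-D3(BJ)/def2-SVP moves the barrier, counted from the reactant at its lowest located minimum, by 0.5 kcal/mol, which counts as about the same. In electronic energy in the gas phase, the change from B3LYP-D3(BJ)/def2-SVP to PBE0-D3(BJ)/def2-TZVP//B3LYP-D3(BJ)/def2-SVP raises the barrier, counted from the reactant at its lowest located minimum, by 1.2 kcal/mol. In electronic energy in the gas phase, the change from B3LYP-D3(BJ)/def2-SVP to M06-2X/6-311+G(d,p)//B3LYP-D3(BJ)/def2-SVP raises the barrier, counted from the reactant at its lowest located minimum, by 5.1 kcal/mol. In electronic energy in the gas phase, the change from B3LYP-D3(BJ)/def2-SVP to ωB97X-D/def2-TZVP//B3LYP-D3(BJ)/def2-SVP raises the barrier, counted from the reactant at its lowest located minimum, by 5.2 kcal/mol.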